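`C/[C:4](C1OCCO1)=[S+:8]\[O-:6].FC(F)(F)[C:1]#[CH:2]>>C[C@@:4]1(C2OCCO2)[S:8][O:6][C:1](C(F)(F)F)=[CH:2]1`

`C/[C:4](c1cccc(Cl)c1)=[S+:8]\[O-:6].FC(F)(F)[C:1]#[CH:2]>>C[C@:4]1(c2cccc(Cl)c2)[S:8][O:6][C:1](C(F)(F)F)=[CH:2]1`

One class holds both reactions shown: taken from left to right as drawn, either one is a 1,3-dipolar cycloaddition of a sulfine (a thiocarbonyl oxide) to an alkyne.

The single change between the two is the group on C4. The 1,3-dioxolan-2-yl member carries there a five-membered ring with two oxygens, joined through the carbon between those oxygens; the 3-chlorophenyl member carries a benzene ring with chlorine meta to the point of attachment. On the left-hand side of each reaction stand two molecules. One is the sulfine, in which C4 also bears a methyl group and is double-bonded to S8; S8 bears a positive charge and is joined to O6, which bears a negative charge. The other is the alkyne, with a triple bond between C1 and C2, a trifluoromethyl group on C1 and a hydrogen on C2. On the right-hand side stands one molecule, with a five-membered ring of C4, S8, O6, C1 and C2. Two bonds form to close it: C4-C2 and O6-C1. C4-S8 drops to a single bond, and C2-C1 is a double bond on the right-hand side. The charges on S8 and O6 are gone, and no pair of atoms bonded on the left-hand side comes apart. The changed group stands directly on C4, an atom whose bonds change: on the left-hand side at the carbon of the double bond to S8, on the right-hand side at the ring carbon between S8 and C2.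

Gas phase and electronic energy are common to the four reaction energies; lower means more negative or less positive, and a lower member is named only where the two differ by more than 1.0 kcal/mol; a reaction energy is, for both members, the difference between the separate, relaxed molecules of the two sides, left-hand side subtracted from right-hand side; the structures of reactants and products were optimised once, at B3LYP-D3(BJ)/def2-SVP, and both levels use them.

For the reaction energy at B3LYP-D3(BJ)/def2-SVP the calculation returns -68.2 kcal/mol for the 1,3-dioxolan-2-yl member and -61.0 kcal/mol for the 3-chlorophenyl member: a difference of 7.2 kcal/mol, and the 1,3-dioxolan-2-yl member lies lower.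

At ωB97M-V/def2-TZVP the reaction energy of the 1,3-dioxolan-2-yl member is -56.9 kcal/mol and that of the 3-chlorophenyl member -52.0 kcal/mol: a difference of 4.9 kcal/mol, and the 1,3-dioxolan-2-yl member lies lower.

The 3-chlorophenyl member's reaction energy less the 1,3-dioxolan-2-yl member's equals the energy of an exchange on paper, in which the 3-chlorophenyl member's reaction runs forwards and the 1,3-dioxolan-2-yl member's backwards.

As the level changes, the 1,3-dioxolan-2-yl member's reaction energy shifts by +11.3 kcal/mol, the 3-chlorophenyl member's by +9.0 kcal/mol: the difference goes from +7.2 kcal/mol to +4.9 kcal/mol, a change of 2.3 kcal/mol.

For this class the count runs over 566 pairs, which draw on 461 reactions: 0.6 kcal/mol is the median size of a difference's change, 11.6 kcal/mol that of a reaction energy's shift; in eight pairs out of ten the change is 1.8 kcal/mol or less; 435 pairs can be ranked at B3LYP-D3(BJ)/def2-SVP, and at ωB97M-V/def2-TZVP the ranking is unchanged in 374, reversed in none and lost, as too close, in 61; this pair was itself counted.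

Given a further pair from this class, the difference at ωB97M-V/def2-TZVP can be put equal to the one at B3LYP-D3(BJ)/def2-SVP, a rule that is off by 1.8 kcal/mol or less eight times out of ten; in 374 of the 435 ranked pairs the lower member stays the same; single reaction energies are shifted at least twice as much, 11.6 kcal/mol against 0.6 kcal/mol in the median; agreement between the two settings is counted; the accuracy of either level is a separate matter.

Held against that rule, this pair's difference changes by 2.3 kcal/mol, outside the rule's 1.8 kcal/mol; the ranking is the same both times: the 1,3-dioxolan-2-yl member lies lower at B3LYP-D3(BJ)/def2-SVP and at ωB97M-V/def2-TZVP.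

How often such an estimate holds was counted on some computed cases of the class; for further cases it may hold less often.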